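As drawn in `C[C@H](C1CCC1)[CH:1]=[O+:8][BH3-:5]>>C[C@H](C1CCC1)[CH2:1][O:8][BH2:5]`, the reacting carbon C1 is a formyl carbon: it bears one hydrogen and stands on a saturated carbon that carries a methyl group and a cyclobutyl group. The drawing specifies the configuration at that saturated carbon, whose fourth substituent is a hydrogen. The cyclobutyl group is a four-membered ring of saturated carbons, attached through one ring carbon. O8 is joined to C1 by a double bond and to B5 by a single bond, and it has a formal positive charge. B5 bears three hydrogens, H5 among them, and has a formal negative charge. The reactant is an aldehyde bound through its oxygen to borane, with no further group on boron. In the single step drawn, H5 passes from boron to carbon: the H5-C1 bond forms and B5-H5 breaks. The C1-O8 bond drops to a single bond. The product is an alkoxyborane: C1 now bears two hydrogens, B5 bears two hydrogens, and neither O8 nor B5 has a formal charge.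

Of this reaction's class 37 reactions are computed by us and summarised on a card (the numbers of one class's reactions, counted together); each is, as drawn, a hydride shift from boron to carbon in the Lewis adduct of a borane and a carbonyl compound; without exception they start from the adduct of an aldehyde whose formyl group stands on a saturated carbon, and borane or dimethylborane, and have their barrier counted from that adduct, not from the free reactants. A barrier counts from the minimum at the reactant end of the path; all energies are electronic, at ωB97M-V/def2-TZVP//B3LYP-D3(BJ)/def2-SVP in the gas phase. On the card the middle eight tenths of the barriers run from 11.0 kcal/mol to 14.1 kcal/mol, around a median of 13.3 kcal/mol. For a member left out, the estimate by the others' median lies 0.9 kcal/mol from its calculated barrier on the mean; it comes within two kcal/mol for 86% of the members. Estimated from the other members alone, this reaction's barrier is 13.3 kcal/mol. This reaction's calculated barrier is 14.0 kcal/mol. Among the card's barriers this one lies at the upper edge of the span that holds eight of ten, within 0.1 kcal/mol of that end. By 0.7 kcal/mol the estimate is too low: a miss smaller than the card's mean error, 0.9 kcal/mol. At the saddle point, the card has H5-C1 between 1.94 Å and 2.12 Å in eight of ten reactions and estimates 2.08 Å; calculated: 2.07 Å; the card has B5-H5 between 1.24 Å and 1.26 Å in eight of ten reactions and estimates 1.24 Å; calculated: 1.24 Å.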